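The question is how high the barrier of the step `CCOC(C)(C)[CH:6]=[O+:4][BH-:3](C)C>>CCOC(C)(C)[CH2:6][O:4][B:3](C)C` is, how long the bonds that form and break are at its transition state, and where on the path that transition state lies.

The forecaster could see the structures, the bonds that change, the level, the medium and the question. It could see no number of the calculation. The structures show O4 double-bonded to C6 and single-bonded to B3, with a formal positive charge on O4 and a formal negative charge on B3. B3 also carries H3 and two methyl groups. C6 carries one hydrogen of its own and a carbon that bears two methyl groups and an ethoxy group. On the product side the former H3 stands on C6, C6-O4 has dropped to a single bond, and B3 is neutral with three neighbours. In the same step B3-H3 breaks and H3-C6 forms.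

As drawn, from left to right, this step is a hydride shift from boron to carbon in the Lewis adduct of a borane and a carbonyl compound.

The forecaster judged the driving force to be strong. It reasoned that boron, formally anionic and four-coordinate, would return to a neutral three-coordinate state beside an oxygen lone pair. It reasoned that C6 would gain a full bond to hydrogen. The forecaster assumed that the main cost would be the bending needed to bring H3 onto C6. It expected the neighbouring carbon with its ethoxy and methyl groups to make C6 electron-poor by induction. It expected the two methyl groups on B3 to make H3 more willing to leave as hydride. The forecaster inferred a figure for the barrier above the adduct from these points. The forecaster reasoned that a strongly exothermic hydride transfer should have an early transition state. It expected B3-H3 to be moderately stretched and H3-C6 still long. The forecaster concluded that the transition state would lie early along the path.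

Now the calculation. For its energies, here the level is ωB97M-V/def2-TZVP//B3LYP-D3(BJ)/def2-SVP in the gas phase, energies are told in electronic energy with zero-point energy and a barrier is measured from the minimum at the reactant end of the path, save where something else is named. The step as a whole comes out with a reaction energy of -42.3 kcal/mol at ωB97M-V/def2-TZVP//B3LYP-D3(BJ)/def2-SVP in the gas phase, in electronic energy with zero-point energy, between the minima at the two ends of the path. Along the path the bonds change in one stage, and the saddle point between the two ends has a single imaginary frequency of 319i cm-1. In the calculation, keeping the structures of the saddle point and of the minima on both sides as B3LYP-D3(BJ)/def2-SVP gave them, the barrier in electronic energy with zero-point energy above the minimum at the reactant end of the path in the gas phase is 11.9 kcal/mol at B3LYP-D3(BJ)/def2-SVP, 12.0 kcal/mol at B3LYP-D3(BJ)/def2-TZVP, 10.4 kcal/mol at PBE0-D3(BJ)/def2-SVP, 11.5 kcal/mol at ωB97X-D/def2-SVP and 11.4 kcal/mol at ωB97M-V/def2-TZVP. The blind forecast of 10.0 kcal/mol for the barrier in electronic energy with zero-point energy above the minimum at the reactant end of the path at ωB97M-V/def2-TZVP//B3LYP-D3(BJ)/def2-SVP in the gas phase came out 1.4 kcal/mol too low, which counts as a hit.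

The lengths come next. The new bond on carbon ends with H3-C6 at 1.10 Å at the product end of the path, and the optimised saddle point has H3-C6 at 1.96 Å at the transition state. The forecast of 1.45 Å for H3-C6 came out 0.51 Å too short. The bond on boron starts with B3-H3 at 1.23 Å at the reactant end of the path, and the same saddle point has B3-H3 at 1.26 Å at the transition state. The forecast of 1.35 Å for B3-H3 came out 0.09 Å too long, which counts as a hit.

What remains is the position of the saddle point on the path. For this question, by bond order is meant the Wiberg bond order in the IAO basis, by charge the IAO charge, at B3LYP-D3(BJ)/def2-SVP. The computed structure has a bond order of 0.10 for H3-C6 at the transition state and a bond order of 0.79 for B3-H3. The bonds at O4 are the next to ask about. At the same point the calculation has a bond order of 1.49 for C6-O4 and a bond order of 0.49 for B3-O4. Counted against the two ends, H3-C6 stands at 11% of its change in bond order, and B3-H3 stands at 17% of its change in bond order. The two forming and breaking bonds have made 14% of their change in bond order on average, and the structure has a synchronicity of 0.78 at the transition state. In the motion across the saddle point, H3-C6 makes up 97% of the stretching of the two forming and breaking bonds in the imaginary mode, and B3-H3 makes up 3% of the stretching of the two forming and breaking bonds in the imaginary mode. The blind forecast that the transition state would be early holds: the saddle point is early.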